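`C[C-:7]=[N+:8]=[CH:4]C.[H][H]`

Question: for the addition of `[H][H]` across C7 and C4 of `C[C-]=[N+]=CC`, how high is the barrier at each of the levels applied to one set of optimised structures?

Answer. Start from the structures as drawn. In `C[C-:7]=[N+:8]=[CH:4]C` the nitrogen N8 carries the formal positive charge and stands between two carbons, with a double bond drawn to each. C7 carries the formal negative charge and one methyl group. C4 carries one methyl group and one hydrogen. The other molecule, `[H][H]`, consists of the atoms Ha and Hb alone. The product is `C/[CH:7]=[N:8]/[CH2:4]C`, an uncharged molecule in which C7 has taken up Ha and C4 has taken up Hb. Reading reactants against product, C7-Ha forms, C4-Hb forms and Ha-Hb breaks, all in the same step. C4-N8 drops to a single bond, while C7 keeps its drawn double bond to N8. The two carbons that receive the hydrogens are both neighbours of N8, so the two atoms of the small molecule end up on either side of the nitrogen.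

The saddle point and the minima on both sides were optimised at B3LYP-D3(BJ)/def2-SVP in the gas phase; every other level enters as an energy evaluation on those structures. Two things are open. How high is the barrier at each level? By how much does each number differ from that of the level of the geometries?

On the convention, barriers are counted from the separated molecules; unless something else is named they are given in electronic energy, in the gas phase, at B3LYP-D3(BJ)/def2-SVP. For this addition, keeping the structures of the saddle point and of the minima on both sides as B3LYP-D3(BJ)/def2-SVP gave them, the barrier in electronic energy above the separated molecules in the gas phase is 12.2 kcal/mol at B3LYP-D3(BJ)/def2-SVP, 14.8 kcal/mol at B3LYP/def2-SVP, 16.7 kcal/mol at M06-2X/def2-TZVP and 14.4 kcal/mol at ωB97M-V/def2-TZVP.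

What belongs to the dispersion term can be stated separately: at B3LYP-D3(BJ)/def2-SVP, in electronic energy, the D3(BJ) dispersion term lowers the barrier, counted from the separated molecules, by 2.6 kcal/mol. Now the shifts against the level of the geometries, in the order of levels used above. For the one, in electronic energy in the gas phase, the change from B3LYP-D3(BJ)/def2-SVP to M06-2X/def2-TZVP//B3LYP-D3(BJ)/def2-SVP raises the barrier, counted from the separated molecules, by 4.5 kcal/mol. For the other, in electronic energy in the gas phase, the change from B3LYP-D3(BJ)/def2-SVP to ωB97M-V/def2-TZVP//B3LYP-D3(BJ)/def2-SVP raises the barrier, counted from the separated molecules, by 2.3 kcal/mol.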